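How far along its path does the saddle point of this step lie, and where does that stand among the steps of its class?

Let us begin at the reactant end of the path, where no bond has started to change. The molecule there is an open-chain ether, and the whole step as drawn is `CCO[C@@:7](C)([CH2:9][CH:6]=[CH2:8])[CH:4]=[CH2:3]>>CCO/[C:7](C)=[CH:4]\[CH2:3][CH2:8][CH:6]=[CH2:9]`. The step drawn here, read from left to right, is a Cope rearrangement.

Take the reactant atom by atom. C7 carries four different groups, and it is a stereocentre: an ethoxy group joined through its oxygen, a methyl group, the methylene carbon C9 and the vinyl carbon C4. From C9 the chain goes on to C6, and C6 is doubly bonded to the terminal methylene carbon C8. C9, C6 and C8 are thus an allyl group on C7. C4 is doubly bonded to the terminal methylene carbon C3, and these two are a vinyl group on C7. Read along the reacting atoms, the chain runs C8, C6, C9, C7, C4, C3, with a double bond at each end.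

Now the changes. The new bond C8-C3 forms between the two end carbons of that chain. C9-C7 breaks. C6-C9 rises to a double bond, and C7-C4 rises to a double bond. C8-C6 drops to a single bond, and C4-C3 drops to a single bond.

Read the product in the same way. Its chain runs C9, C6, C8, C3, C4, C7. C9 is a terminal methylene carbon doubly bonded to C6, and C8 and C3 are two methylene carbons in a row. C7 keeps its ethoxy group and its methyl group and is doubly bonded to C4, which bears one hydrogen and C3. The oxygen therefore stands directly on a carbon of a double bond, and the product is an enol ether with a terminal alkene at the other end of the chain. C7 has three neighbours in the product and is no stereocentre there.

All the substituents on the reacting atoms stand on C7, the ethoxy group and the methyl group. C3, C8 and C9 bear two hydrogens each in the reactant, and C4 and C6 bear one each. Neither the reactant nor the product holds a ring. At the saddle point the reacting atoms form a ring of six atoms, in the shape of a chair.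

At B3LYP-D3(BJ)/def2-SVP in the gas phase: electronic energies, counted from the minimum at the reactant end of the path; a bond's progress is the share made of its change in Wiberg bond order between the path's two ends. The step has a barrier of 29.2 kcal/mol and a reaction energy of -6.6 kcal/mol. The saddle point in numbers: C8-C3 2.20 Å (bond order 0.39) and C9-C7 2.15 Å (bond order 0.42). At the saddle point the two forming and breaking bonds have come 48% of their way on the mean; its class, 509 steps computed alike, has a median of 49%, with eight of ten from 47% to 53%: this step lies at the lower edge of that span, within a point of its end. Halved at the median of their reaction energies, -2.0 kcal/mol, these steps show a median of 48% at the saddle points of the half with the lower reaction energies and of 50% in the other half: in this class the bonds have come less far at the saddle points of the steps with the lower reaction energies; this step is of the half with the lower reaction energies. The 87 classes computed alike, cut in three by their median reaction energies: in the most downhill third (-107.9 kcal/mol to -31.5 kcal/mol) the classes' saddle points lie at a median of 27%, in the middle third at 39%, in the third at the uphill end (-9.5 kcal/mol to +39.7 kcal/mol) at 51%; this step's class, at -2.0 kcal/mol, is of the last third; for related steps textbooks know this direction, the more downhill the earlier the saddle point, as the Hammond postulate. A next step of this step's class has 4 points to allow for around the class's median: eight of ten or more of its steps keep within that; less far the lower that next step's reaction energy. For steps of this kind the more reliable ωB97M-V/def2-TZVP puts the barrier about 7 kcal/mol higher than B3LYP-D3(BJ)/def2-SVP does, which would make it about 36 kcal/mol for this step.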